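`CC(=O)c1cccc(-[c:1]2[n:8][s:3][c:6](=O)[o:2]2)c1>>CC(=O)c1cccc([C:1]#[N+:8][S-:3])c1.O=[C:6]=[O:2]`

`COCc1cccc(-[c:1]2[n:8][s:3][c:6](=O)[o:2]2)c1>>COCc1cccc([C:1]#[N+:8][S-:3])c1.O=[C:6]=[O:2]`

Read from left to right, both reactions drawn here are of one class: each is a loss of carbon dioxide from a 1,3,4-oxathiazol-2-one to a nitrile sulfide.

The acetyl member and the methoxymethyl member start from the same heterocycle, a five-membered ring of carbon, nitrogen, sulfur, carbon and oxygen atoms, joined by one of its carbons to a benzene ring. In the labels of the drawing, C1 carries the benzene ring and is bonded to N8 and O2. N8 is bonded to S3, S3 to C6, and C6, which also bears a carbonyl oxygen, closes the ring through O2.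

In both reactions two bonds of this ring break: C1-O2 and S3-C6. No bond appears between atoms that start apart. C1-N8, drawn double in the ring, rises to a triple bond, and C6-O2 rises to a double bond. The ring opens into two molecules. One is carbon dioxide, made up of C6, O2 and the carbonyl oxygen. The other is the nitrile sulfide, the chain C1, N8, S3 with a positive formal charge on N8 and a negative formal charge on S3, its C1 still bonded to the benzene ring.

The one group that is changed stands on that benzene ring, meta to the carbon that bears C1. In the acetyl member it is an acetyl group, in the methoxymethyl member a methoxymethyl group. It stands on no atom that gains or loses a bond, and next to none: three carbons of the benzene ring lie between it and C1.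

Which barrier is the lower is said only for gaps over 1.0 kcal/mol; a barrier means, for both members, the height above the reactant at its lowest located minimum; each structure is the one optimised in the gas phase, with the solvent model added by a single-point calculation; every barrier below is an electronic energy at B3LYP-D3(BJ)/def2-SVP.

In the gas phase one finds a barrier of 34.7 kcal/mol for the acetyl member and of 33.6 kcal/mol for the methoxymethyl member; the gap is 1.1 kcal/mol, and the lower barrier is the methoxymethyl member's.

For the acetyl member the barrier in a conductor-like polarizable continuum model of toluene is 34.0 kcal/mol, for the methoxymethyl member it is 33.1 kcal/mol: the two lie 0.9 kcal/mol apart, too close to call.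

The change from the gas phase to the conductor-like model of toluene moves the acetyl member's barrier by -0.7 kcal/mol and the methoxymethyl member's by -0.5 kcal/mol; the methoxymethyl member's barrier less the acetyl member's makes a gap of -1.1 kcal/mol before the change and of -0.9 kcal/mol after, a move of 0.2 kcal/mol.

Taking the counted pairs of the class together, 189 pairs of 157 reactions, 0.5 kcal/mol is the median size of a barrier's move and 0.3 kcal/mol that of a gap's; eight of ten gaps move by 0.6 kcal/mol or less; where the gap is called in the gas phase, in 73 pairs, the order holds in the conductor-like model of toluene in 63, turns in none and is too close to call in 10; the count takes in this pair too.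

Should a further pair of this class come up, the gap in the gas phase carries over to the conductor-like model of toluene as it is, within 0.6 kcal/mol in eight cases of ten; a single barrier moves further, though by less than twice as much: 0.5 kcal/mol in the median against 0.3 kcal/mol; what is counted is what the change of medium does to a pair's gap, not the error of the continuum model.

With 0.2 kcal/mol, the move of this pair's gap lies within the allowance of 0.6 kcal/mol; and the order that is called in the gas phase cannot be called in the conductor-like model of toluene.

How often such an estimate holds was counted on some computed cases of the class; for further cases it may hold less often.

Outside that comparison, on the same geometries, the more reliable ωB97M-V/def2-TZVP gives gas-phase barriers of 42.3 kcal/mol for the acetyl member and 41.2 kcal/mol for the methoxymethyl member.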